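I start with what is drawn. The trifluoromethyl member is `O=[C:8]1[C@@H:9]2[C:6](C(F)(F)F)=[CH:11][C@H:2]([O:7]1)[CH:10]=[C:4]2C(F)(F)F`, and the methylthio member is `CS[C:4]1=[CH:10][C@@H:2]2[CH:11]=[C:6](C(F)(F)F)[C@H:9]1[C:8](=O)[O:7]2`. Both are bridged lactones. C8 is the carbonyl carbon. It is bonded to C9 on one side and to O7 on the other, and O7 is bonded to C2. C6 carries a trifluoromethyl group in both members. C4 is the position that varies: a trifluoromethyl group in one member, a methylthio group in the other. C4 is bonded to C9, and C9 is an atom that loses a bond. So the change sits next to a reacting atom.

The step as drawn is `O=[C:8]1[C@@H:9]2[C:6](C(F)(F)F)=[CH:11][C@H:2]([O:7]1)[CH:10]=[C:4]2C(F)(F)F>>O=[C:8]=[O:7].FC(F)(F)[c:6]1[cH:9][c:4](C(F)(F)F)[cH:10][cH:2][cH:11]1`. Two bonds break: C9-C8 and C2-O7. O7-C8 rises to a double bond in the departing carbon dioxide. The remaining ring carbons end up as a benzene ring.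

What would the group on C4 do? The forecaster reasoned that the ring fragment would take on cationic character over C9, C4 and C10. The forecaster mistakenly argued that a methylthio group on C4 would stabilize that charge through its sulfur lone pair; in fact C4 is the middle carbon of that allyl unit, and the lone pair can conjugate with a positive charge at C2 but not with one at C9. The forecaster thought that a trifluoromethyl group would destabilize it. The forecaster expected the methylthio member to have the lower barrier, and it guessed a figure for the gap.

Barriers are counted from the minimum at the reactant end of the path; unless something else is named they are given in electronic energy, in the gas phase, at ωB97M-V/def2-TZVP//B3LYP-D3(BJ)/def2-SVP. The blind forecast that the methylthio member would have the lower barrier holds: the barrier in electronic energy above the minimum at the reactant end of the path at ωB97M-V/def2-TZVP//B3LYP-D3(BJ)/def2-SVP in the gas phase for the trifluoromethyl member, 21.6 kcal/mol, is higher than that for the methylthio member, 18.4 kcal/mol. On the size of the gap, the blind forecast of 3.0 kcal/mol for the gap by which the methylthio member would lie below the other, both barriers taken in electronic energy above the minimum at the reactant end of the path at ωB97M-V/def2-TZVP//B3LYP-D3(BJ)/def2-SVP in the gas phase, came out 0.2 kcal/mol too small, which counts as a hit. In the calculation, the barrier in electronic energy above the minimum at the reactant end of the path at ωB97M-V/def2-TZVP//B3LYP-D3(BJ)/def2-SVP in the gas phase of the methylthio member lies 3.2 kcal/mol below that of the trifluoromethyl member.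

Now I go to the two transition states. The group stands next to C9. The bond to ask about next is C9-C8. C9-C8 at the transition state of the trifluoromethyl member, 1.78 Å, is longer than that bond at the transition state of the methylthio member, 1.69 Å.

Then comes C2-O7, and with it the progress of both breaking bonds. By bond order is meant the Wiberg bond order in the IAO basis, at B3LYP-D3(BJ)/def2-SVP. The two members are about the same in the C2-O7 distance and the mean share of their change in bond order that the two breaking bonds have made, all at the transition state.

I turn to each member on its own and set its two breaking bonds side by side. At the transition state of the trifluoromethyl member, C2-O7 is further along than C9-C8. At the transition state of the methylthio member, C2-O7 is further along than C9-C8.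

How evenly do the two bonds change? The synchronicity at the transition state of the methylthio member, 0.60, is smaller than that at the transition state of the trifluoromethyl member, 0.79.

Where does the step end? The reaction energy in electronic energy between the minima at the two ends of the path at ωB97M-V/def2-TZVP//B3LYP-D3(BJ)/def2-SVP in the gas phase for the trifluoromethyl member, -48.8 kcal/mol, is lower than that for the methylthio member, -47.7 kcal/mol.

I also look at a second pair of barriers. I note a barrier for the trifluoromethyl member of 16.2 kcal/mol in electronic energy above the minimum at the reactant end of the path at B3LYP-D3(BJ)/def2-SVP in the gas phase. Beside it stands a barrier for the methylthio member of 13.5 kcal/mol in electronic energy above the minimum at the reactant end of the path at B3LYP-D3(BJ)/def2-SVP in the gas phase.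

Does the C9-C8 distance at the transition state go along with the barrier here?

In this pair the lower barrier in electronic energy above the minimum at the reactant end of the path at ωB97M-V/def2-TZVP//B3LYP-D3(BJ)/def2-SVP in the gas phase goes with the shorter C9-C8 distance at the transition state.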